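The groups at the reacting atoms come straight off the drawing, `C[CH:2]=[O:6].C/[CH:4]=[C:9](/C)N>>C[CH:2]1[O:6][CH:4](C)[C:9]1(C)N`: a methyl group and a hydrogen on C2, a methyl group and a hydrogen on C4, and a methyl group and an amino group on C9. A carbon-carbon bond forms, a carbon-oxygen bond forms, a carbon-carbon double bond becomes a single bond and a carbon-oxygen double bond becomes a single bond: this step and the other members of its class, steps that start from two molecules, taken from a public data set and computed anew, share this pattern of bonds. The sorting looks at the changing bonds and at which of them share an atom, at nothing beyond in the molecules; the members hold up to 10 non-hydrogen atoms.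

One molecule is acetaldehyde, with C2 as its carbonyl carbon and O6 as its carbonyl oxygen. The other is an enamine, whose double bond joins C9, the carbon that carries the amino nitrogen, to C4. C9 has no hydrogen on it, while C4 has one. The drawing pairs the two double bonds in one particular way: the carbonyl carbon meets the amino-bearing end of the enamine double bond, and the carbonyl oxygen meets the other end. C9-C2 forms and C4-O6 forms, two new single bonds in the same step. C9-C4 drops to a single bond, and C2-O6 drops to a single bond. The product is an oxetane, with O6 as its ring oxygen, bonded to C2 and C4. C9 is the ring carbon between C2 and C4, and it now bears the amino group, the methyl group and two ring bonds.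

The geometries come from B3LYP-D3(BJ)/def2-SVP; the barriers, electronic energies in the gas phase, count from the separated molecules. The barrier of this step: 62.2 kcal/mol at B3LYP/def2-SVP; 55.4 kcal/mol at B3LYP-D3(BJ)/def2-SVP; the move, -6.8 kcal/mol. For that change the class's median is -5.7 kcal/mol over 193 steps computed alike; eight of ten lie between -7.1 kcal/mol and -4.8 kcal/mol; this step lies inside that span. Take the barrier at B3LYP/def2-SVP of a next step computed alike and add the median of its class; the barrier at B3LYP-D3(BJ)/def2-SVP should lie within 1.4 kcal/mol of that: the sum lay that near in eight of ten or more of the steps counted. Left as it stands, this step's 62.2 kcal/mol at B3LYP/def2-SVP lies 6.8 kcal/mol from its barrier at B3LYP-D3(BJ)/def2-SVP; the sum with the median, 56.5 kcal/mol, is 1.1 kcal/mol off, within the allowance. The 193 steps counted include this step.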